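The forecaster could see the structures, the bonds that change, the level, the medium and the question asked; it could see no number of the calculation. The reaction as drawn is `FC(F)(F)O/[CH:8]=[CH:5]/[O:2][CH2:9][C:1]#[CH:6]>>FC(F)(F)O[C@H:8]([CH:6]=[C:1]=[CH2:9])[CH:5]=[O:2]`. The step drawn here, read from left to right, is a propargyl Claisen-type [3,3]-sigmatropic rearrangement to an allene. In the reactant, C8 carries the trifluoromethoxy group and shares a double bond with C5. O2 bridges C5 and C9, and C9 is attached to C1, which shares a triple bond with the terminal carbon C6. In the step, C8-C6 forms and O2-C9 breaks. C5-O2 rises to a double bond, which gives the aldehyde of the product, and C8-C5 drops to a single bond. C9, C1 and C6 end as the allene, and C8 ends as a saturated carbon bearing the trifluoromethoxy group. The reacting atoms form a ring of six atoms at the transition state.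

The forecaster reasoned that the trifluoromethyl group would drain the donation from the oxygen on C8. It concluded that the substituent should leave the barrier close to that of the unsubstituted parent. The forecaster argued that the alkyne terminus C6 would be a less flexible partner than an alkene, and that the change into an allene should add to the barrier. The forecaster inferred its figure for the barrier from these two considerations. For the geometry, the forecaster pictured a step led by bond breaking. O2-C9 was expected to be strongly stretched at the transition state, while C8-C6 was expected to be still long. The forecaster reasoned that a carbonyl gained at the expense of an enol ether should make the step exothermic, and that such a step should have no late transition state. It concluded that one advanced partial bond beside one partly formed bond would make the transition state central overall.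

In the calculation, the path has a single stage, and its saddle point has a single imaginary frequency of 512i cm-1. For the energies that now enter, barriers are counted from the reactant at its lowest located minimum; unless something else is named they are given in electronic energy, in the gas phase, at ωB97M-V/def2-TZVP//B3LYP-D3(BJ)/def2-SVP. The rearrangement as a whole comes with a -24.0 kcal/mol reaction energy in electronic energy between the separate, relaxed molecules of the two sides at ωB97M-V/def2-TZVP//B3LYP-D3(BJ)/def2-SVP in the gas phase. As to the medium, going from the gas phase to the SMD (solvation model based on density) continuum model of acetonitrile at B3LYP-D3(BJ)/def2-SVP, in electronic energy, moves the barrier, counted from the reactant at its lowest located minimum, by 0.7 kcal/mol, which counts as about the same. Likewise, going from the gas phase to the SMD (solvation model based on density) continuum model of toluene at B3LYP-D3(BJ)/def2-SVP, in electronic energy, moves the barrier, counted from the reactant at its lowest located minimum, by 0.1 kcal/mol, which counts as about the same. For the climb itself, with the saddle point and the minima on both sides kept as optimised at B3LYP-D3(BJ)/def2-SVP, the barrier in electronic energy above the reactant at its lowest located minimum in the gas phase comes to 26.2 kcal/mol at B3LYP-D3(BJ)/def2-SVP, 26.3 kcal/mol at B3LYP/6-31G(d), 28.0 kcal/mol at PBE0-D3(BJ)/def2-SVP, 31.2 kcal/mol at ωB97X-D/6-311+G(d,p) and 31.4 kcal/mol at ωB97M-V/def2-TZVP. The blind forecast of 30.0 kcal/mol for the barrier in electronic energy above the reactant at its lowest located minimum at ωB97M-V/def2-TZVP//B3LYP-D3(BJ)/def2-SVP in the gas phase lies 1.4 kcal/mol under the calculated value and counts as a hit.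

The geometry of the ring comes next. The new bond ends as C8-C6 measuring 1.51 Å at the product end of the path, and the optimised saddle point has C8-C6 measuring 2.22 Å at the transition state. The forecast of 2.25 Å for C8-C6 is 0.03 Å longer than the calculated value and counts as a hit. The bond that breaks starts as O2-C9 measuring 1.42 Å at the reactant end of the path, and the saddle point has O2-C9 measuring 1.83 Å at the transition state. The forecast of 1.98 Å for O2-C9 is 0.15 Å longer than the calculated value and counts as a hit.

How far have the bonds come at this point? For that question, bond orders are Wiberg bond orders in the IAO basis and charges are IAO charges, at B3LYP-D3(BJ)/def2-SVP. The saddle point has C8-C6 with a bond order of 0.31 at the transition state and O2-C9 with a bond order of 0.50. Around the ring stand C5-O2 with a bond order of 1.36, C9-C1 with a bond order of 1.37 and C8-C5 with a bond order of 1.45. The charges on the breaking bond begin with O2 with a charge of -0.33 e at the reactant end of the path and C9 with a charge of -0.05 e. The same two atoms then have O2 with a charge of -0.39 e at the transition state and C9 with a charge of -0.12 e. In the motion across the saddle point, C8-C6 makes up 40% of the stretching of the two forming and breaking bonds in the imaginary mode. For the bond orders, C8-C6 has made 31% of its change in bond order at the transition state, and O2-C9 has made 47% of its change in bond order. The two forming and breaking bonds have made 39% of their change in bond order on average, with a synchronicity of 0.80 at the transition state. On the position of the transition state along the path, the blind forecast that the transition state would be central does not hold: this is an early transition state.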